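`C=[C:3](/[C:6](O)=[C:4](/C)[NH2:2])[CH3:1]`

Start with the ring. At the saddle point the reacting atoms form a ring of six atoms: C1, C3, C6, C4, N2 and H2. I take it from the structures. The reactant is `C=[C:3](/[C:6](O)=[C:4](/C)[NH2:2])[CH3:1]`. C3 carries the methyl carbon C1. C3 is joined to C6, the carbon with the hydroxyl group. C6 is joined to C4, and C4 bears the amino nitrogen N2 with H2 on it.

Now the changes, bond by bond. N2-H2 breaks. C1-H2 forms. C1-C3 breaks. That frees C1 with the former H2 as methane, `[CH4:1]`. What is left is `[H]/[N:2]=[C:4](\C)[C:6](O)=[C:3]=C`. In it C4-N2 rises to a double bond. C6-C4 drops to a single bond. C6-C3 rises to a double bond. C3 keeps its methylene end, so it now holds two double bonds in a row.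

One hydrogen moves and one methyl group leaves, all in the same step. I commit to that and move on to energies. The convention comes in here: energies are given in electronic energy at B3LYP-D3(BJ)/def2-SVP in the gas phase, unless something else is named, and a barrier is counted from the minimum at the reactant end of the path. The saddle point and the minima on both sides were optimised at that level, and every other level is a single point on those geometries.

What is open? How high is the climb? How does the number differ when the level is changed? What does the dispersion term do to it?

I begin with the dispersion term: at B3LYP-D3(BJ)/def2-SVP, in electronic energy, the D3(BJ) dispersion term moves the barrier, counted from the minimum at the reactant end of the path, by 0.0 kcal/mol, which counts as about the same.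

Next level. For the methane loss, in electronic energy in the gas phase, the change from B3LYP-D3(BJ)/def2-SVP to M06-2X/def2-TZVP//B3LYP-D3(BJ)/def2-SVP raises the barrier, counted from the minimum at the reactant end of the path, by 5.6 kcal/mol.

Then the third change. Here, in electronic energy in the gas phase, the change from B3LYP-D3(BJ)/def2-SVP to ωB97M-V/def2-TZVP//B3LYP-D3(BJ)/def2-SVP raises the barrier, counted from the minimum at the reactant end of the path, by 5.3 kcal/mol.

Now the barriers themselves, in one line: with the saddle point and the minima on both sides kept as optimised at B3LYP-D3(BJ)/def2-SVP, the barrier in electronic energy above the minimum at the reactant end of the path in the gas phase comes to 76.2 kcal/mol at B3LYP-D3(BJ)/def2-SVP, 76.2 kcal/mol at B3LYP/def2-SVP, 81.9 kcal/mol at M06-2X/def2-TZVP and 81.5 kcal/mol at ωB97M-V/def2-TZVP.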